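Read from the drawing `c1ccc(-[c:7]2o[cH:4][cH:8][cH:1]2)cc1.FC[CH:9]=[O:3]>>FC[C@@H:9]1[C@@H:4]2O[C@@:7](c3ccccc3)([CH:1]=[CH:8]2)[O:3]1`, two bonds have to be made. C4-C9 forms between a ring carbon of the furan and the aldehyde carbon, and C7-O3 closes between the ring carbon that carries the phenyl group and the aldehyde oxygen. Nothing breaks outright as drawn; what goes is double-bond character. C9-O3 drops to a single bond, C4-C8 drops to a single bond and C1-C7 drops to a single bond, while C8-C1 rises to a double bond.

What does that leave in the product? The ring oxygen stays bonded to C4 and C7, the phenyl group stays on C7, and the fluoromethyl group stays on C9. C4 and C7 are now joined through the ring oxygen on one side, through C8 and C1 on another, and through C9 and O3 on a third. At the transition state the reacting atoms form a ring of six atoms, and its shape is exo. As drawn, from left to right, this step is a hetero-Diels-Alder reaction of a diene with a heterodienophile.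

Four questions remain open. How high is the saddle point? From which point is that height counted? What happens to it when the level changes on the same structures? Where does the path end?

The height needs a convention. For everything that comes next, unless the sentence names something else, read every energy as electronic energy at ωB97M-V/def2-TZVP on geometries from B3LYP-D3(BJ)/def2-SVP in the gas phase and every barrier as measured from the separated molecules. For the climb to the saddle point, the calculation gives a barrier of 19.5 kcal/mol at ωB97M-V/def2-TZVP//B3LYP-D3(BJ)/def2-SVP in the gas phase, in electronic energy, above the separated molecules.

That count starts from the separated molecules. The two partners also form a complex, and this minimum at the reactant end of the path is a starting point of its own. The same saddle point carries a barrier of 24.1 kcal/mol at ωB97M-V/def2-TZVP//B3LYP-D3(BJ)/def2-SVP in the gas phase, in electronic energy, above the complex of the two partners. How far apart do these two zeros lie? Counted from the complex of the two partners the barrier in electronic energy at B3LYP-D3(BJ)/def2-SVP in the gas phase is 6.7 kcal/mol higher than counted from the separated molecules. Keep basis-set superposition in mind: with a double-zeta basis, partners that sit close use each other's basis functions, so the complex and the saddle point both come out a few kcal/mol too low relative to the separated molecules.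

Now hold the structures and change the level. What does each one give? Keeping the structures of the saddle point and of the minima on both sides as B3LYP-D3(BJ)/def2-SVP gave them, the barrier in electronic energy above the separated molecules in the gas phase is 18.2 kcal/mol at B3LYP-D3(BJ)/def2-SVP, 16.7 kcal/mol at B3LYP-D3(BJ)/6-31G(d), 20.1 kcal/mol at M06-2X/6-311+G(d,p), 22.7 kcal/mol at ωB97X-D/def2-TZVP and 19.5 kcal/mol at ωB97M-V/def2-TZVP. And how far does each stand from the level of the geometries? Set against B3LYP-D3(BJ)/def2-SVP, B3LYP-D3(BJ)/6-31G(d)//B3LYP-D3(BJ)/def2-SVP lowers the barrier, counted from the separated molecules, by 1.5 kcal/mol; both barriers are in electronic energy in the gas phase. In the opposite direction, set against B3LYP-D3(BJ)/def2-SVP, M06-2X/6-311+G(d,p)//B3LYP-D3(BJ)/def2-SVP raises the barrier, counted from the separated molecules, by 1.9 kcal/mol; both barriers are in electronic energy in the gas phase. In that same direction, set against B3LYP-D3(BJ)/def2-SVP, ωB97X-D/def2-TZVP//B3LYP-D3(BJ)/def2-SVP raises the barrier, counted from the separated molecules, by 4.5 kcal/mol; both barriers are in electronic energy in the gas phase.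

Where does the step lead? The path ends at `FC[C@H]1O[C@]2(c3ccccc3)C=C[C@H]1O2`. The step has a 4.0 kcal/mol reaction energy at ωB97M-V/def2-TZVP//B3LYP-D3(BJ)/def2-SVP in the gas phase, in electronic energy, between the minima at the two ends of the path. The same path has an 11.5 kcal/mol reaction energy at B3LYP-D3(BJ)/def2-SVP in the gas phase, in electronic energy, between the minima at the two ends of the path.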